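`COC(=O)O[C:2](=[CH2:8])[CH2:6][O:4][C:7]#[N:9]>>COC(=O)O[C:2]([CH2:8][N:9]=[C:7]=[O:4])=[CH2:6]`

`CC(C)(C)[C:2](=[CH2:8])[CH2:6][O:4][C:7]#[N:9]>>CC(C)(C)[C:2]([CH2:8][N:9]=[C:7]=[O:4])=[CH2:6]`

Read from left to right, both reactions drawn here are of one class: each is a [3,3]-sigmatropic rearrangement of an allylic cyanate or thiocyanate to an isocyanate or isothiocyanate.

One swap separates the two structures, and it is on C2: the methoxycarbonyloxy member has a methoxycarbonyloxy group there, bound through an oxygen, and the tert-butyl member has a tert-butyl group, bound through its central carbon. The rest is drawn alike. Each reactant is an allylic cyanate. C2 is double-bonded to the methylene end C8 and single-bonded to the methylene C6; C6 carries O4, and O4 is bound to the cyano carbon C7, which is triply bonded to N9. For both members, N9-C8 forms and O4-C6 breaks. The reacting atoms C2, C6, O4, C7, N9 and C8 make up a ring of six atoms at the transition state. Also as drawn, C6-C2 rises to a double bond, C2-C8 drops to a single bond, C7-O4 rises to a double bond, and N9-C7 goes from triple to double. Note for later: C2 is in neither N9-C8 nor O4-C6, but it is bonded to both C8 and C6, so the swapped group is attached right next to both carbons that change partners. The products are allylic isocyanates: C8 carries the nitrogen N9 of the isocyanate group, and C6 is now the methylene end of the double bond to C2.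

A barrier means, for both members, the height above the reactant at its lowest located minimum; both kinds of energy rest on the geometries computed at B3LYP-D3(BJ)/def2-SVP, and the harmonic frequencies are computed there too; all barriers here come from one level, B3LYP-D3(BJ)/def2-SVP, in the gas phase; a gap is called only where it is larger than 1.0 kcal/mol; a zero-point-corrected energy holds the electronic energy and the zero-point energy of the harmonic vibrations.

The barriers in electronic energy are 18.9 kcal/mol for the methoxycarbonyloxy member and 14.9 kcal/mol for the tert-butyl member; the gap is 4.0 kcal/mol, and the lower barrier is the tert-butyl member's.

In the zero-point-corrected energy the barrier is 17.2 kcal/mol for the methoxycarbonyloxy member and 13.6 kcal/mol for the tert-butyl member, a gap of 3.6 kcal/mol with the tert-butyl member as the lower.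

Between electronic energy and the zero-point-corrected energy the two barriers move by -1.7 kcal/mol (the methoxycarbonyloxy member) and -1.3 kcal/mol (the tert-butyl member); taken as the tert-butyl member's barrier less the methoxycarbonyloxy member's, the gap is -4.0 kcal/mol in electronic energy and -3.6 kcal/mol in the zero-point-corrected energy, a move of 0.4 kcal/mol.

For the 206 pairs counted in this class, which 148 reactions make up, a barrier's move has a median size of 1.1 kcal/mol, a gap's move one of 0.2 kcal/mol, and eight of ten gaps move by no more than 0.3 kcal/mol; of the 141 pairs whose gap is called in electronic energy, the order in the zero-point-corrected energy is the same in 138, the reverse in none and too close to call in 3; this pair is among those counted.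

With a further pair of the class in view, carry the gap over from electronic energy to the zero-point-corrected energy unchanged and allow 0.3 kcal/mol, which covers eight cases of ten; a barrier by itself moves by 1.1 kcal/mol in the median, at least twice as far as a gap (0.2 kcal/mol); how true the harmonic treatment is lies outside these numbers.

Worked on this pair: a move of 0.4 kcal/mol, beyond the allowance of 0.3 kcal/mol; the pair's order holds: the tert-butyl member has the lower barrier in electronic energy and in the zero-point-corrected energy.

How often such an estimate holds was counted on some computed cases of the class; for further cases it may hold less often.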